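Start with what the drawing alone allows. In `C[c:2]1[n:1][n:8][cH:10][n:3][n:11]1` the six-membered ring holds four nitrogens and two carbons: C2 carries a methyl group and is bonded to N1 and N11, while C10 carries a hydrogen and is bonded to N8 and N3. In `C[Si](C)(C)C[C:5]#[CH:4]` the terminal carbon C4 bears a hydrogen, and C5 bears the trimethylsilylmethyl group. The reaction as drawn is `C[c:2]1[n:1][n:8][cH:10][n:3][n:11]1.C[Si](C)(C)C[C:5]#[CH:4]>>C[Si](C)(C)C[C:5]1=[CH:4][C@@:2]2(C)[N:1]=[N:8][C@@H:10]1[N:3]=[N:11]2`.

The step drawn here, read from left to right, is a Diels-Alder reaction of an azine with an alkyne.

C2-C4 and C10-C5 are the new bonds. C4-C5, a triple bond in the alkyne, is drawn double in the product, and N1-N8 and N11-N3 are drawn double there as well.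

The forecaster reasoned that the carbon-silicon bond next to the triple bond would push electron density toward C4. It reasoned that C4 would then be the more nucleophilic end of the alkyne. The forecaster concluded that C2-C4 would change before C10-C5. Both bonds should form in a single event, and the path should run in one stage. The forecaster judged the alkyne unactivated, and it guessed the height of the barrier from that. The forecaster argued that a strongly exothermic step would put the transition state at a central place on the path.

Each of these claims can be tested against the calculation, one atom pair at a time. For the energies, unless something else is named, an energy here is an electronic energy at B3LYP-D3(BJ)/def2-SVP in the gas phase and a barrier is counted from the complex of the two partners. For the bonds, the bond orders are of Wiberg's kind, in the IAO basis and the charges are IAO charges.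

How far apart do C2 and C4 stand, and C10 and C5, near the start of the stretch? Once 4% of the stretch of the path in which the bonds change lies behind, the electronic energy at B3LYP-D3(BJ)/def2-SVP in the gas phase has come to 11.5 kcal/mol above the complex of the two partners; C2-C4 measures 2.53 Å (bond order 0.07), C10-C5 measures 2.65 Å (0.05).

Where does the transition state lie, then? 42% of the stretch of the path in which the bonds change lies before the transition state.

And how high is that point? The calculation gives a barrier of 23.1 kcal/mol at ωB97M-V/def2-TZVP//B3LYP-D3(BJ)/def2-SVP in the gas phase, in electronic energy, above the complex of the two partners. Beside it stands a barrier of 20.5 kcal/mol at B3LYP-D3(BJ)/def2-SVP in the gas phase, in electronic energy, above the complex of the two partners. The blind forecast of 22.0 kcal/mol for the barrier in electronic energy above the complex of the two partners at B3LYP-D3(BJ)/def2-SVP in the gas phase came out 1.5 kcal/mol too high, which counts as a hit.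

Does anything interrupt the way between the two ends, an intermediate, say? The blind forecast that the path would run in one stage holds: the path runs in one stage.

And where do the two forming bonds stand by their bond orders at that saddle point? The blind forecast that the transition state would be central does not hold: early or late is judged here by the bond orders: on average the two forming bonds have come 31% of their way at the transition state (early under 40%, late over 60%), which makes it early; the place on the way, in per cent of the stretch, is a second measure.

Do C2-C4 and C10-C5 change one after the other? The blind forecast that C2-C4 would change before C10-C5 along the path has the numbers leaning its way: they put C2-C4 ahead, though not by enough on every measure for a firm call.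

And what do C2-C4 and C10-C5 look like further along the stretch? Once 77% of the stretch of the path in which the bonds change lies behind, the electronic energy at B3LYP-D3(BJ)/def2-SVP in the gas phase has come to 3.4 kcal/mol below the complex of the two partners; C2-C4 measures 1.74 Å (bond order 0.82), C10-C5 measures 1.85 Å (0.74).

From the point at 77% of that stretch the energy has 28.3 kcal/mol yet to fall to the minimum at the product end of the path. The step has a reaction energy of -31.7 kcal/mol at B3LYP-D3(BJ)/def2-SVP in the gas phase, in electronic energy, between the minima at the two ends of the path.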